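The forecaster had the drawn structures and the list of changing bonds in front of it, and no number from the calculation. The step as drawn: `c1cccc(c1)-n1n[c:5](-c2ccccc2)[cH:7][c:9]1NC(c1cccc(C(F)(F)F)c1)=O.[CH3:2]>>c1c(cc(cc1)C(F)(F)F)C(=O)N[C:9]1N(N=[C:5](c2ccccc2)[C@H:7]1[CH3:2])c1ccccc1`. The step is an attack of a small carbon radical at a carbon of a five-membered aromatic ring.

The ring of the substrate holds three carbons and two adjacent nitrogens. C9 carries the amide nitrogen, C5 carries a phenyl group, and C7, between them, carries the one ring hydrogen. The ring nitrogen next to C9 carries a second phenyl group. In the product, the methyl carbon C2 is bonded to C7, which keeps its hydrogen. The unpaired electron is drawn on C9, and C5 has a double bond to the ring nitrogen beside it.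

The forecaster reasoned that the step would give up the aromatic character of a ring less strongly aromatic than benzene. It expected the lone pairs of both nitrogens next to C9 to stabilise the new radical. The forecaster judged that some of this help should be felt at the saddle point. It pictured C7 as the electron-rich position of the ring. It thought the methyl radical close to neutral in polar character, and it reasoned that this richness would bring neither much help nor much penalty. The trifluoromethyl group was thought to be too far away to matter. The electronic barrier was expected to resemble that of methyl addition to an aromatic ring, perhaps slightly lowered by the stabilised radical. Joining two species into one should add an entropy penalty on top of that. The forecaster reasoned that a transition state for this kind of addition should be early. It concluded that the forming C7-C2 bond should be long there.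

Now the calculation. The scale is gas-phase free energy (low modes after Grimme, at 298 K and 1 atm), from the separate molecules. Both energies and geometries are those of OrbMol v2 (a neural network potential).

The addition comes out with a reaction energy that comes to -2.2 kcal/mol between the separated, relaxed molecules of the two sides. Getting the methyl radical onto C7 costs a barrier of 20.0 kcal/mol. The blind guess of 18.0 kcal/mol for the barrier came out 2.0 kcal/mol too low. The path was followed from one starting conformer.

Now the geometry, with the ring bonds on either side of C7. In the drawn product, C9-C7 and C7-C5 are single bonds. The calculation gives C9-C7 measuring 1.37 Å in the path's first minimum, a C9-C7 distance of 1.40 Å in the transition structure and a C9-C7 distance of 1.50 Å at the end of the path. The other ring bond has C7-C5 at 1.42 Å at the path's reactant end, a C7-C5 distance of 1.45 Å at the saddle point and a C7-C5 distance of 1.52 Å at the end of the path.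

That leaves the new bond, which comes in with a C7-C2 separation of 1.54 Å at the product end of the path. Against that stands a C7-C2 distance of 2.13 Å at the saddle. The guess of 2.27 Å for C7-C2 ended up 0.14 Å too long. The potential imitates ωB97M-V in def2-TZVPD. To match DFT on similar steps, the energy of the separated reactants was raised by four tenths of a kcal/mol.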